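Both members close the same ring. In the hydrogen member, `O[C:7](=[O:5])/[CH:4]=[CH:8]/O`, the carbonyl oxygen O5 of the carboxylic acid group is joined to C7, C7 to C4, and C4 by a double bond to C8, which bears a hydroxyl group. The new bond C8-O5 forms, and the product `O[C:7]1=[CH:4][CH:8](O)[O:5]1` is a ring of four atoms. As drawn, C8-C4 drops to a single bond, C7-C4 rises to a double bond, and C7-O5 drops to a single bond. The amino member, `N/[C:4]([C:7](O)=[O:5])=[CH:8]\O`, differs only at C4, where an amino group replaces hydrogen. C4 takes no part in the new bond. It stands next to C8 on one side and next to C7 on the other, in the middle of the chain whose bond orders shift.

The forecaster reasoned that the lone pair of the amino group would spread over the open chain and stabilise the starting acid. It reasoned that the same donation would push electron density onto C8, the carbon that O5 has to approach as the nucleophilic end. The forecaster thought that the gain from the amino group on the new double bond would be only partly present at the saddle point, while the conjugation of the open chain would be given up as the chain bends. The hydrogen member was therefore expected to have the lower barrier, with a gap to the other member.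

A convention for the energies comes before them: unless something else is named, an energy here is an electronic energy at ωB97M-V/def2-TZVP on geometries from B3LYP-D3(BJ)/def2-SVP in the gas phase, and a barrier is counted from the minimum at the reactant end of the path. On the question of order, the blind forecast that the hydrogen member would have the lower barrier holds: the barrier in electronic energy above the minimum at the reactant end of the path at ωB97M-V/def2-TZVP//B3LYP-D3(BJ)/def2-SVP in the gas phase for the amino member, 52.0 kcal/mol, is higher than that for the hydrogen member, 45.9 kcal/mol. In the calculation, the barrier in electronic energy above the minimum at the reactant end of the path at ωB97M-V/def2-TZVP//B3LYP-D3(BJ)/def2-SVP in the gas phase of the amino member lies 6.1 kcal/mol above that of the hydrogen member. The blind forecast of 3.0 kcal/mol for the gap by which the hydrogen member would lie below the other, both barriers taken in electronic energy above the minimum at the reactant end of the path at ωB97M-V/def2-TZVP//B3LYP-D3(BJ)/def2-SVP in the gas phase, came out 3.1 kcal/mol too small.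

The geometry's own level offers a second view. There the closure shows a barrier for the hydrogen member of 48.0 kcal/mol in electronic energy above the minimum at the reactant end of the path at B3LYP-D3(BJ)/def2-SVP in the gas phase. With the amino group on C4 it comes to a barrier for the amino member of 55.2 kcal/mol in electronic energy above the minimum at the reactant end of the path at B3LYP-D3(BJ)/def2-SVP in the gas phase.

The next thing to ask about is the new bond at each saddle point, where the reacting atoms form a ring of four atoms. For its length, C8-O5 at the transition state of the amino member, 1.88 Å, is shorter than that bond at the transition state of the hydrogen member, 1.92 Å. As to the place of the saddle point on the path, the transition state is central in both members. There remains the question of where the step ends, and the computed minima answer that the reaction energy in electronic energy between the minima at the two ends of the path at ωB97M-V/def2-TZVP//B3LYP-D3(BJ)/def2-SVP in the gas phase for the hydrogen member, 38.2 kcal/mol, is lower than that for the amino member, 45.1 kcal/mol.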